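`C[O:5][CH:4](O)[C:6](C)(C)[C:8]#N`

A: Begin with what both reactions share. A methoxy oxygen O5 sits on C4, C4 is bonded to the quaternary carbon C6, and C6 carries two methyl groups and the cyano carbon C8. Here is the hydroxy case, `C[O:5][CH:4](O)[C:6](C)(C)[C:8]#N>>C[C:6](C)=[CH:4]O.C[O:5][C:8]#N`.
B: Read off the bonds for me.
A: O5-C8 forms. C6-C8 breaks and C4-O5 breaks. C6-C4 rises to a double bond. The reacting atoms form a ring of four atoms at the transition state, and methyl cyanate `C[O:5][C:8]#N` leaves in both reactions.
B: And the one change?
A: The group on C4. It is hydroxy in `C[O:5][CH:4](O)[C:6](C)(C)[C:8]#N` and amino in `C[O:5][CH:4](N)[C:6](C)(C)[C:8]#N`. It stands directly on an atom that gives up a bond.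
B: What does that do to the barrier? Which bond at the saddle point feels it, and where does the charge go?
A: A convention for the energies comes in here: the level is ωB97M-V/def2-TZVP//B3LYP-D3(BJ)/def2-SVP in the gas phase and the energies are given in electronic energy, unless something else is named; a barrier is counted from the minimum at the reactant end of the path. On the barriers, going from the amino member to the hydroxy member raises the barrier in electronic energy above the minimum at the reactant end of the path at ωB97M-V/def2-TZVP//B3LYP-D3(BJ)/def2-SVP in the gas phase by 12.2 kcal/mol, from 62.8 kcal/mol to 75.0 kcal/mol.
B: Do the two steps end at different heights?
A: Computed end to end, the reaction energy in electronic energy between the minima at the two ends of the path at ωB97M-V/def2-TZVP//B3LYP-D3(BJ)/def2-SVP in the gas phase for the amino member, 30.5 kcal/mol, and that for the hydroxy member, 31.0 kcal/mol, are about the same.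
B: Now the transition states. The group stands on C4. The bond to ask about is C4-O5.
A: A word on terms: by bond order is meant the Wiberg bond order in the IAO basis, by charge the IAO charge, at B3LYP-D3(BJ)/def2-SVP. For that bond, the share of its change in bond order that C4-O5 has made at the transition state of the amino member, 71%, is larger than that at the transition state of the hydroxy member, 64%.
B: How does C6-C8 stand against it within each member?
A: In the optimised structures, at the transition state of the hydroxy member, C4-O5 is further along than C6-C8, and at the transition state of the amino member, C6-C8 is less advanced than C4-O5.
B: And the new bond against C6-C8?
A: Again member by member, at the transition state of the hydroxy member, O5-C8 is further along than C6-C8, and at the transition state of the amino member, O5-C8 is further along than C6-C8. As for the place on the path, the transition state is central in both members.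
B: What is left unchanged by the swap?
A: Several things: the two members are about the same in the share of its change in bond order that O5-C8 has made, the share of its change in bond order that C6-C8 has made, the charge on C8 and the charge on C6, all at the transition state.
B: Then the charges at the two ends of C4-O5.
A: On the carbon end, the charge on C4 at the transition state of the hydroxy member, 0.24 e, is more positive than that at the transition state of the amino member, 0.14 e. On the oxygen end, the charge on O5 at the transition state of the hydroxy member, -0.38 e, is more positive than that at the transition state of the amino member, -0.43 e.
B: Does the charge on O5 go along with the barrier here?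
A: In this pair the lower barrier in electronic energy above the minimum at the reactant end of the path at ωB97M-V/def2-TZVP//B3LYP-D3(BJ)/def2-SVP in the gas phase goes with the more negative charge on O5 at the transition state.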